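`CC(=O)[N-:2]/[N+:3](C)=[N:4]/C(F)(F)F.Cl[C:1]#[CH:5]>>CC(=O)[N:2]1[N:3](C)[N:4](C(F)(F)F)[C:1](Cl)=[CH:5]1`

`CC(=O)[N-:2]/[N+:3](C)=[N:4]/C(F)(F)F.N#CC[C:1]#[CH:5]>>CC(=O)[N:2]1[N:3](C)[N:4](C(F)(F)F)[C:1](CC#N)=[CH:5]1`

Read from left to right, both reactions drawn here are of one class: each is a 1,3-dipolar cycloaddition of an azimine to an alkyne.

The azimine is the same molecule in both reactions: `CC(=O)[N-:2]/[N+:3](C)=[N:4]/C(F)(F)F`. Its three nitrogen atoms form an open chain. N2, at one end, carries the negative charge and an acetyl group; N3, in the middle, carries the positive charge and a methyl group; N4, at the other end, carries a trifluoromethyl group and is double-bonded to N3. The alkyne differs: the chloro member has `Cl[C:1]#[CH:5]`, and the cyanomethyl member has `N#CC[C:1]#[CH:5]`. Each alkyne has a hydrogen atom on C5 and a triple bond between C1 and C5.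

The bond changes as drawn are common to both members. N4-C1 forms and N2-C5 forms. N4-N3 drops to a single bond, and C1-C5 is a double bond in the product. No bond is drawn as breaking.

The one group that is changed is the substituent on C1, an atom that acquires a new bond in N4-C1. In the chloro member, a chlorine atom stands directly on C1. In the cyanomethyl member, a methylene carbon stands on C1 and bears the cyano group, which is thus one atom away from C1.

The products are `CC(=O)[N:2]1[N:3](C)[N:4](C(F)(F)F)[C:1](Cl)=[CH:5]1` and `CC(=O)[N:2]1[N:3](C)[N:4](C(F)(F)F)[C:1](CC#N)=[CH:5]1`. Each is a neutral ring of five atoms, linked in the order N2, N3, N4, C1, C5, with the acetyl, methyl and trifluoromethyl groups still on their nitrogen atoms.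

Gaps of 1.0 kcal/mol or less are left uncalled; the barriers are given in electronic energy, all of them at B3LYP-D3(BJ)/def2-SVP; one set of geometries, from the gas phase, serves both media; a barrier means, for both members, the height above the separated molecules.

In the gas phase the barrier is 8.2 kcal/mol for the chloro member and 5.0 kcal/mol for the cyanomethyl member: the two lie 3.2 kcal/mol apart, and the cyanomethyl member has the lower barrier.

The chloro member's barrier stands at 10.0 kcal/mol and the cyanomethyl member's at 8.1 kcal/mol in a conductor-like polarizable continuum model of acetonitrile, a gap of 1.9 kcal/mol with the cyanomethyl member as the lower.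

From the gas phase to the conductor-like model of acetonitrile the chloro member's barrier moves by +1.8 kcal/mol and the cyanomethyl member's by +3.1 kcal/mol; taken as the cyanomethyl member's barrier less the chloro member's, the gap is -3.2 kcal/mol in the gas phase and -1.9 kcal/mol in the conductor-like model of acetonitrile, a move of 1.3 kcal/mol.

For the 354 pairs counted in this class, which 297 reactions make up, by size, the median move is 3.7 kcal/mol for a barrier and 1.1 kcal/mol for a gap, and eight gaps of ten move by 2.1 kcal/mol or less; where the gap is called in the gas phase, in 213 pairs, the order holds in the conductor-like model of acetonitrile in 173, turns in 2 and is too close to call in 38; this pair is one of those counted.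

For a further pair of this class, take the gap in the gas phase as the estimate of the gap in the conductor-like model of acetonitrile, usually to within 2.1 kcal/mol; a barrier by itself moves by 3.7 kcal/mol in the median, at least twice as far as a gap (1.1 kcal/mol); what is counted is what the change of medium does to a pair's gap, not the error of the continuum model.

This pair's own move of the gap, 1.3 kcal/mol, lies within the 2.1 kcal/mol that covers eight cases of ten; the order of the two holds, with the cyanomethyl member the lower in the gas phase as in the conductor-like model of acetonitrile.

How often such an estimate holds was counted on some computed cases of the class; for further cases it may hold less often.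

The gas-phase barriers are better taken from ωB97M-V/def2-TZVP, which on the same geometries gives 14.6 kcal/mol for the chloro member and 12.4 kcal/mol for the cyanomethyl member. In acetonitrile, by the same solvent shifts as above, they become 16.4 kcal/mol for the chloro member and 15.5 kcal/mol for the cyanomethyl member, so there the two barriers are too close to rank.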